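`N[c:1]1o[cH:2][c:6](N)[cH:4]1`

Which bonds have to be made and broken at C1, C2, C4 and C6 in the step `N[c:1]1o[cH:2][c:6](N)[cH:4]1>>N[C@@:1]12O[C@@H:2]1[C:6](N)=[CH:4]2`?

What changes in this step is this: a carbon-carbon bond forms, an aromatic carbon-carbon bond becomes a double bond, two aromatic carbon-carbon bonds become single bonds and two aromatic carbon-oxygen bonds become single bonds; the class of this step holds steps that start from one molecule, taken from a public data set and computed anew, that share one pattern of such changes with it. In the steps of one class the same bonds change and the same ones share an atom; the members have at most 10 non-hydrogen atoms.

The reactant is a furan with two amino groups, a five-membered ring of C1, the ring oxygen, C2, C6 and C4. C1 and C2 are the two carbons bonded to the oxygen, and they have no bond to each other. C1 carries one amino group and C2 a hydrogen. C6, bonded to C2, carries the second amino group, and C4, which links C6 to C1, carries a hydrogen. As drawn, C1-C4 and C6-C2 are double bonds and C6-C4 is a single bond. The one bond to be made is C1-C2, and no bond has to be broken. In the same step C1-C4 drops to a single bond, C6-C2 drops to a single bond and C6-C4 rises to a double bond. The product is bicyclic: the new C1-C2 bond is shared by a three-membered ring with the oxygen and a four-membered carbon ring that holds C6 and C4. C1 now bears the amino group and three ring bonds, and C2 the hydrogen and three ring bonds.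

In this class one molecule passes through the saddle point; level, geometries and harmonic frequencies: B3LYP-D3(BJ)/def2-SVP, gas phase; both barriers count from the minimum at the reactant end of the path. No vibration is ever at rest; what all of them keep at absolute zero is the zero-point energy, and its change enters the barrier. -2.6 kcal/mol: that is the correction of this step, whose barrier is 77.2 kcal/mol in electronic energy and 74.6 kcal/mol with zero-point energy. Counted over 57 of the class's steps, the correction has a median of -2.8 kcal/mol; the middle four fifths reach from -3.2 kcal/mol to -2.1 kcal/mol; the step told here lies inside that range. A margin of 0.7 kcal/mol around the electronic barrier less 2.8 kcal/mol took in at least four in five of these steps: keep it for a further step. Checked on this step itself: 74.4 kcal/mol from the rule, 74.6 kcal/mol from the calculation, a distance of 0.2 kcal/mol, inside the margin.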